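We begin with the rings of `s1c2ccccc2n[c:6]1[NH:2][C:3]([C@@H:1]1C[C@@H](O)CN1S(c1ccc(cc1)C)(=O)=O)=[O:5]`, case A: a six-membered aromatic ring bearing a methyl group is joined through a sulfonyl group to the nitrogen of a saturated five-membered ring, and that ring carries a hydroxyl group. From its ring carbon C1, an amide runs through C3 and N2 to C6, a carbon of a five-membered ring holding sulfur and nitrogen, fused to a benzene ring. Next we draw `c1c[cH:9][c:7]([NH:12][C:11]([C:13]2CSc3c(cccc3)[C:10]=2O)=[O:8])nc1`, case B: a benzene ring is fused to a six-membered ring holding sulfur, with a hydroxyl group on C10 and the amide on C13, and N12 carries C7 of a pyridine ring. The neural network potential OrbMol v2 supplied the geometries and energies. We mark C3-N2 and C11-N12 on the board as the axes. The step, each time, is a rotation around the carbon-nitrogen bond of an N-aryl amide. At the nitrogen the drawings look alike: N2 and N12 each hold a hydrogen and an aromatic carbon bonded to a ring nitrogen. At the carbonyl carbon they differ: C3 is bonded to the saturated ring carbon C1, while C11 is bonded to C13, which is double-bonded to C10. The aromatic ring on the nitrogen is also five-membered in case A and six-membered in case B.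

C6 and H2 of case A trade places: C6 is on the side of O5 at the start, H2 at the end. The group joined through C1-C3 of case A turns as well, and the group joined through N2-C6 of case A turns as well. C3-N2 of case A goes from 1.37 Å at the start to 1.45 Å at the saddle point and to 1.38 Å at the end. What does this turn cost? Counting starts at the starting form, with gas-phase electronic energy. We write down an 18.6 kcal/mol barrier for case A. One starting conformer of each molecule was followed. Counted from the start, the final form of case A is 15.1 kcal/mol higher. OrbMol v2 approximates ωB97M-V in def2-TZVPD.

Now we move to the second drawing, where O8 is the carbonyl oxygen on C11. The side of O8 of case B is held by C7 at the start and by H12 at the end. At the saddle point the torsion O8-C11-N12-H12 of case B comes to 80°; it is about -175° at the start and about 10° at the end. The dihedral angle O8-C11-N12-C7 of case B is about 0° at the start, -55° at the transition state and about -135° at the end. At the saddle point both groups on N12 of case B lean toward O8, one on each face of the carbonyl plane. C11-N12 of case B reads 1.44 Å in the transition structure, against 1.36 Å at the start and 1.39 Å at the end. The angle sum at N12 of case B goes from 360° at the start to about 345° in the transition state and to 352° at the end. C11-C13 of case B reads 1.44 Å in the transition structure, against 1.46 Å at the start and 1.45 Å at the end, and the twist about C11-C13 (zero when flat) of case B reads about 5° at the transition state, against about 10° at the start and about 10° at the end. A turn about N12-C7 of case B comes with the motion, and the departure from flat about N12-C7 of case B moves from about 5° through about 35° in the transition state to about 5°. The energy column on the board gets a saddle point 13.3 kcal/mol above the start for case B and 8.1 kcal/mol for the reverse step of case B. The second minimum of case B sits 5.2 kcal/mol above the first. Each molecule has a single located transition state here, and others may exist.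

We set the energies of the axes side by side. Case B passes over a barrier 5.3 kcal/mol lower than that of case A. The sulfonyl group and the saturated ring of case A stand opposite the fused sulfur ring of case B. The molecules differ in more than the groups beside the axis.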